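`C[C:6](C)=[S+:9][O-:8].FC(F)(F)C[C:7]#[CH:1]`

Here on the board is a ring of five atoms, and the bonds change inside it: C6, S9 and O8 come from `C[C:6](C)=[S+:9][O-:8]`, C7 and C1 from `FC(F)(F)C[C:7]#[CH:1]`. Let us read the two molecules slowly. On the left, C6 carries two methyl groups and a double bond to S9, S9 carries the formal positive charge and O8 the formal negative one. On the right, C7 and C1 share a triple bond, C1 carries a hydrogen, and C7 carries a methylene group that leads on to the trifluoromethyl group. C6 and O8 are the two ends of a chain of three atoms, and C7 and C1 are the two atoms that have to bridge them. We can close that ring in two ways, and that is our fork.

Here is the one way, the substituted carbon at carbon path: `C[C:6](C)=[S+:9][O-:8].FC(F)(F)C[C:7]#[CH:1]>>C[C:6]1(C)[S:9][O:8][CH:1]=[C:7]1CC(F)(F)F`. Here is the other, the substituted carbon at oxygen path: `C[C:6](C)=[S+:9][O-:8].FC(F)(F)C[C:7]#[CH:1]>>C[C:6]1(C)[S:9][O:8][C:7](CC(F)(F)F)=[CH:1]1`. On the substituted carbon at carbon path, C6-C7 and O8-C1 form. On the substituted carbon at oxygen path, C6-C1 and O8-C7 form. On each path C6-S9 drops to a single bond, and C7-C1, drawn triple on the left of the arrow, is drawn double in the ring. The two rings differ in where C7 stands: in `C[C:6]1(C)[S:9][O:8][CH:1]=[C:7]1CC(F)(F)F` it is joined to C6, and in `C[C:6]1(C)[CH:1]=[C:7](CC(F)(F)F)[O:8][S:9]1` it is joined to O8.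

We have three questions for the board. How far has each path come at its saddle point, and how evenly do its two new bonds progress? How high is each barrier? And what at the saddle point goes along with the barrier?

To follow the bonds we need our measure, and bond orders are Wiberg bond orders in the IAO basis and charges are IAO charges, at B3LYP-D3(BJ)/def2-SVP. We begin with what the two paths share. The transition state is early in both paths. The two paths are about the same in the mean share of their change in bond order that the two forming bonds have made and the charge on C6, all at the transition state.

Now the differences. Of the two new bonds on the substituted carbon at carbon path, C6-C7 and O8-C1, which has come further? At the transition state of the substituted carbon at carbon path, O8-C1 and C6-C7 are about equally far along. Next we lay the two paths beside each other for the balance of each pair of new bonds, and the synchronicity at the transition state of the substituted carbon at carbon path, 1.00, is larger than that at the transition state of the substituted carbon at oxygen path, 0.82. What do C7 and C1 carry at each saddle point? On the substituted carbon at carbon path we find C7 with a charge of -0.11 e at the transition state of the substituted carbon at carbon path and C1 with a charge of -0.11 e. The substituted carbon at oxygen path has C1 with a charge of -0.25 e at the transition state of the substituted carbon at oxygen path and C7 with a charge of 0.04 e.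

Now we turn to the heights. Here the level is ωB97M-V/def2-TZVP//B3LYP-D3(BJ)/def2-SVP in the gas phase, energies are told in electronic energy and a barrier is measured from the separated molecules, save where something else is named. Putting the two paths on one scale, from the substituted carbon at oxygen path to the substituted carbon at carbon path the barrier in electronic energy above the separated molecules at ωB97M-V/def2-TZVP//B3LYP-D3(BJ)/def2-SVP in the gas phase goes up by 2.9 kcal/mol, from 21.7 kcal/mol to 24.6 kcal/mol. The substituted carbon at oxygen path is favoured over the substituted carbon at carbon path, of the paths computed. We also write up a second pair of barriers, and the barrier in electronic energy above the separated molecules at B3LYP-D3(BJ)/def2-SVP in the gas phase on the substituted carbon at oxygen path, 12.3 kcal/mol, is lower than that on the substituted carbon at carbon path, 14.7 kcal/mol. Next come the two rings themselves, and the reaction energy in electronic energy between the separate, relaxed molecules of the two sides at ωB97M-V/def2-TZVP//B3LYP-D3(BJ)/def2-SVP in the gas phase on the substituted carbon at oxygen path, -49.5 kcal/mol, is lower than that on the substituted carbon at carbon path, -47.6 kcal/mol.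

One atom of the ring is still waiting for us, O8. The charge on O8 at the transition state of the substituted carbon at carbon path, -0.68 e, is more positive than that at the transition state of the substituted carbon at oxygen path, -0.73 e. Does the barrier go along with the charge on O8 at the transition state here?

In this pair the lower barrier in electronic energy above the separated molecules at ωB97M-V/def2-TZVP//B3LYP-D3(BJ)/def2-SVP in the gas phase goes with the more negative charge on O8 at the transition state.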